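How far does the barrier of this step differ from one level of theory to the next?

Let us begin with the drawing: `CCc1cc[c:7]([O:1][C:6](OC)=[S:4])cc1>>CCc1cc[c:7]([S:4][C:6](OC)=[O:1])cc1`. On the left, C7 is a ring carbon, and the ring bears an ethyl group on the carbon opposite C7. C7 carries O1, and O1 is joined to C6. C6 carries a methoxy group and is doubly bonded to S4. On the right, C7 carries S4, while C6 still carries its methoxy group and is doubly bonded to O1. Reading across, C7-S4 forms and C7-O1 breaks. O1-C6 rises to a double bond, and C6-S4 drops to a single bond.

As drawn, from left to right, this step is a 1,3 shift of an aryl group from oxygen to sulfur in O-aryl thiono compounds.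

The saddle point and the minima on both sides were optimised at B3LYP-D3(BJ)/def2-SVP, and every other level here is a single point on those geometries. So there are two things to ask. How high is the barrier at each level? And how far does each single point stand from the geometry's own level?

Unless something else is named, an energy here is an electronic energy at B3LYP-D3(BJ)/def2-SVP in the gas phase and a barrier is counted from the reactant at its lowest located minimum. For the saddle point, the calculation gives a 44.5 kcal/mol barrier at B3LYP-D3(BJ)/def2-SVP in the gas phase, in electronic energy, above the reactant at its lowest located minimum. Three single points come next. The first comes to a 42.3 kcal/mol barrier at B3LYP-D3(BJ)/def2-TZVP//B3LYP-D3(BJ)/def2-SVP in the gas phase, in electronic energy, above the reactant at its lowest located minimum. The second returns a 43.5 kcal/mol barrier at PBE0-D3(BJ)/def2-TZVP//B3LYP-D3(BJ)/def2-SVP in the gas phase, in electronic energy, above the reactant at its lowest located minimum. The third has a 46.2 kcal/mol barrier at ωB97M-V/def2-TZVP//B3LYP-D3(BJ)/def2-SVP in the gas phase, in electronic energy, above the reactant at its lowest located minimum.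

Now turn to the two ends of the path: what separates the product from the reactant? The geometry's own level has a reaction energy of -13.1 kcal/mol at B3LYP-D3(BJ)/def2-SVP in the gas phase, in electronic energy, between the reactant and the product, each at its lowest located minimum. The first single point comes to a reaction energy of -16.0 kcal/mol at B3LYP-D3(BJ)/def2-TZVP//B3LYP-D3(BJ)/def2-SVP in the gas phase, in electronic energy, between the reactant and the product, each at its lowest located minimum. The second returns a reaction energy of -15.8 kcal/mol at PBE0-D3(BJ)/def2-TZVP//B3LYP-D3(BJ)/def2-SVP in the gas phase, in electronic energy, between the reactant and the product, each at its lowest located minimum. The third has a reaction energy of -14.9 kcal/mol at ωB97M-V/def2-TZVP//B3LYP-D3(BJ)/def2-SVP in the gas phase, in electronic energy, between the reactant and the product, each at its lowest located minimum.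

That leaves the second question, so back to the barrier, taking the single points in the same order. For the first, going from B3LYP-D3(BJ)/def2-SVP to B3LYP-D3(BJ)/def2-TZVP//B3LYP-D3(BJ)/def2-SVP, in electronic energy in the gas phase, lowers the barrier, counted from the reactant at its lowest located minimum, by 2.2 kcal/mol. For the second, going from B3LYP-D3(BJ)/def2-SVP to PBE0-D3(BJ)/def2-TZVP//B3LYP-D3(BJ)/def2-SVP, in electronic energy in the gas phase, moves the barrier, counted from the reactant at its lowest located minimum, by 1.0 kcal/mol: the two values count as about the same. For the third, going from B3LYP-D3(BJ)/def2-SVP to ωB97M-V/def2-TZVP//B3LYP-D3(BJ)/def2-SVP, in electronic energy in the gas phase, raises the barrier, counted from the reactant at its lowest located minimum, by 1.7 kcal/mol.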